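Let us begin with what the forecaster has on the board: the two structures, the bonds that change, the level, the medium and the question. What it lacks is any number from the calculation. We write the step out as `C/[N+:5]([CH2-:8])=[CH:1]\c1ccccc1.[CH:2]#[CH:6]>>C[N:5]1[CH2:8][CH:6]=[CH:2][C@@H:1]1c1ccccc1`. The step drawn here, read from left to right, is a 1,3-dipolar cycloaddition of an azomethine ylide to an alkyne. Partner A is `[CH2-:8]/[N+:5](C)=[CH:1]/c1ccccc1`, which bears C1, N5 and C8, and partner B is `[CH:2]#[CH:6]`, which bears C2 and C6.

Now we read the drawing. C1 carries the phenyl group, N5 carries the methyl group and the formal positive charge, and C8 is a methylene end with the formal negative charge. C1 and N5 are joined by a double bond on the left. On the right, C1-N5 drops to a single bond, C1-C2 and C8-C6 form, and C2 and C6 are joined by a double bond. The product is a ring of five atoms: N5, C8, C6, C2 and C1.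

From here we follow the forecaster's reasoning. The forecaster reasoned that partner A would be a strongly electron-rich dipole with a high-lying occupied orbital. It reasoned that donation into the empty pi orbital of partner B would govern the step. It expected the unactivated partner B to give a weaker interaction than an electron-poor partner would. The phenyl group on C1 should delocalize the ylide charge a little and raise the barrier slightly. The forecaster concluded that ylides of this type would be reactive enough to add all the same.

The forecaster expected the two new bonds to differ in length at the transition state. C8 should hold its negative charge in a localized way and should meet nothing in its path. The forecaster inferred that C8-C6 would be the shorter bond. The phenyl group should stabilize charge at C1 and impede approach there. So C1-C2 should be the longer bond. The forecaster judged that both distances would stay remote from a final single bond. It concluded that the transition state would be early.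

Now we turn to the calculation. Before any energy goes on the board, we agree that unless something else is named, barriers are counted from the complex of the two partners and given in electronic energy, in the gas phase, at ωB97M-V/def2-TZVP//B3LYP-D3(BJ)/def2-SVP. The path has a single stage. The saddle point on this path carries a single imaginary frequency of 317i cm-1. The climb to it comes out as a barrier of 3.4 kcal/mol at ωB97M-V/def2-TZVP//B3LYP-D3(BJ)/def2-SVP in the gas phase, in electronic energy, above the complex of the two partners. The blind forecast of 9.0 kcal/mol for the barrier in electronic energy above the complex of the two partners at ωB97M-V/def2-TZVP//B3LYP-D3(BJ)/def2-SVP in the gas phase lies 5.6 kcal/mol over the calculated value. The whole path spans a -83.0 kcal/mol reaction energy at ωB97M-V/def2-TZVP//B3LYP-D3(BJ)/def2-SVP in the gas phase, in electronic energy, between the minima at the two ends of the path. Turning to the frontier orbitals, we note that the gap from the HOMO of partner A to the LUMO of partner B at B3LYP-D3(BJ)/def2-SVP, 5.2 eV, is smaller than the gap from the HOMO of partner B to the LUMO of partner A at B3LYP-D3(BJ)/def2-SVP, 6.9 eV.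

Next we take the two forming bonds one at a time. In the optimised structure we find C1-C2 at 2.48 Å at the transition state. The forecast of 2.35 Å for C1-C2 is 0.13 Å shorter than the calculated value and counts as a hit. The other new bond shows C8-C6 at 2.47 Å. The forecast of 2.18 Å for C8-C6 is 0.29 Å shorter than the calculated value. For scale, we mark C1-C2 at 1.51 Å at the product end of the path and C8-C6 at 1.50 Å.

Here we fix a convention: charges are IAO charges and bond orders are Wiberg bond orders in the IAO basis, at B3LYP-D3(BJ)/def2-SVP. The bond order of C1-C2 at the transition state, 0.20, and that of C8-C6, 0.22, are about the same. Among the bonds drawn in the partners, the saddle point has C1-N5 with a bond order of 1.29 at the transition state, C8-N5 with a bond order of 1.34 and C2-C6 with a bond order of 2.72. Between the partners, partner A has given up 0.12 e of charge at the transition state, and partner B has taken up 0.12 e of charge at the transition state. Bond by bond, C1-C2 has covered 18% of the way to its product bond order at the transition state, and C8-C6 has covered 19% of the way to its product bond order. On average the two forming bonds stand at 18% of their change in bond order. At the transition state, C8-C6 and C1-C2 are about equally far along. As to the look of the saddle point, the blind forecast that the transition state would be early holds: the saddle point is early.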